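`O=C1CC[N+:1](=[CH2:8])[N-:2]1.CN(C)C(=O)[CH:5]=[CH2:7]>>CN(C)C(=O)[C@H:5]1[N:2]2C(=O)CC[N:1]2[CH2:8][CH2:7]1`

`O=C1CC[N+:1](=[CH2:8])[N-:2]1.COC(OC)[CH:5]=[CH2:7]>>COC(OC)[C@@H:5]1[N:2]2C(=O)CC[N:1]2[CH2:8][CH2:7]1`

The pair shown is made of two reactions of a single class: each time, from left to right as drawn, a 1,3-dipolar cycloaddition of an azomethine imine to an alkene.

One group separates the two reactions: on C5, the dimethylcarbamoyl member carries a carbonyl carbon bearing a dimethylamino nitrogen, and the dimethoxymethyl member carries a carbon bearing one hydrogen and two methoxy groups. The left-hand side of each reaction holds two molecules. The azomethine imine, common to both members, is a five-membered ring with two adjacent nitrogens and one ring carbonyl group. In it, N1 carries the formal positive charge and a double bond to the methylene carbon C8, while N2 carries the formal negative charge and is bonded to the ring carbonyl carbon. The alkene has its double bond between C5, which bears the group, and the terminal carbon C7. The right-hand side holds one molecule with no formal charges, a bicycle of two five-membered rings that share a nitrogen-nitrogen bond. In both members two bonds form, C8-C7 and N2-C5. C8-N1 drops to a single bond, and C7-C5 drops to a single bond. The changed group stands directly on C5 on each side: on the left on an alkene carbon, on the right on a ring carbon bonded to N2 and C7.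

Gas phase and electronic energy are common to the four reaction energies; both reaction energies are defined alike: the difference between the separate, relaxed molecules of the two sides, with the left-hand side subtracted; reactants and products keep the structures optimised at B3LYP-D3(BJ)/def2-SVP, at whichever level their energy is computed; lower means more negative or less positive, and a lower member is named only where the two differ by more than 1.0 kcal/mol.

Taken at B3LYP/def2-SVP, the reaction energy is -36.9 kcal/mol in the dimethylcarbamoyl member's case and -38.9 kcal/mol in the dimethoxymethyl member's: a difference of 2.0 kcal/mol, and the dimethoxymethyl member lies lower.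

The dimethylcarbamoyl member's reaction energy at B3LYP-D3(BJ)/def2-SVP amounts to -45.8 kcal/mol, the dimethoxymethyl member's to -47.9 kcal/mol; the difference comes to 2.1 kcal/mol, and the lower value belongs to the dimethoxymethyl member.

The dimethoxymethyl member's reaction energy less the dimethylcarbamoyl member's equals the energy of an exchange on paper, in which the dimethoxymethyl member's reaction runs forwards and the dimethylcarbamoyl member's backwards.

As the level changes, the dimethylcarbamoyl member's reaction energy shifts by -8.9 kcal/mol, the dimethoxymethyl member's by -9.0 kcal/mol; the difference reads -2.0 kcal/mol at B3LYP/def2-SVP and -2.1 kcal/mol at B3LYP-D3(BJ)/def2-SVP and so changes by 0.1 kcal/mol.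

For 288 counted pairs from 303 reactions of the class, 0.7 kcal/mol is the median size of a difference's change, 8.4 kcal/mol that of a reaction energy's shift; in eight pairs out of ten the change is 1.4 kcal/mol or less; ranking is possible at B3LYP/def2-SVP for 199 pairs: at B3LYP-D3(BJ)/def2-SVP the ranking comes out the same in 174, opposite in 2, too close to call in 23; the pairs counted for the class include this pair.

Given a further pair from this class, the difference at B3LYP/def2-SVP is kept as the estimate at B3LYP-D3(BJ)/def2-SVP, with 1.4 kcal/mol either way covering eight cases out of ten; the ranking is kept in 174 of 199 ranked pairs; a difference changes by 0.7 kcal/mol in the median, a reaction energy on its own shifts by 8.4 kcal/mol: at least twice as much; what is measured is the change of level, not the error of either level.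

Carried over unchanged, this pair's difference would be off by 0.1 kcal/mol, within the 1.4 kcal/mol allowed; at B3LYP/def2-SVP as at B3LYP-D3(BJ)/def2-SVP, the lower reaction energy belongs to the dimethoxymethyl member.

How often such an estimate holds was counted on some computed cases of the class; for further cases it may hold less often.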